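`C[C:3](C)=[N:1][C:2](N)=[C:9]=O`

The bonds to make and to rework are C3-C9, C2-C9, C2-N1 and C3-N1 in `C[C:3](C)=[N:1][C:2](N)=[C:9]=O>>C[C:3]1(C)[C:9](=O)[C:2](N)=[N:1]1`. This step is classed by the bonds that change in it: a carbon-carbon bond forms, a carbon-nitrogen single bond becomes a double bond, a carbon-carbon double bond becomes a single bond and a carbon-nitrogen double bond becomes a single bond; the other members are steps that start from one molecule, taken from a public data set and computed anew, that share this pattern. Of a structure only the changing bonds, and which of them have an atom in common, decide on membership; 10 non-hydrogen atoms is the largest member's size.

What is the starting molecule? It is one open chain. C3 carries two methyl groups and a double bond to N1. N1 has a single bond to C2 and bears no hydrogen. C2 carries an amino group and a double bond to C9. C9 has a double bond to an oxygen atom. The stretch from C2 through C9 to that oxygen is a ketene unit, and the stretch from C3 to N1 is an imine unit.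

Which atoms become joined? C3, the imine carbon, and C9, the central ketene carbon, are the two ends of the chain through N1 and C2, three bonds apart along it. C3-C9 forms between them.

What becomes of the bonds in the chain? C2-C9 drops to a single bond. C3-N1 drops to a single bond. C2-N1 rises to a double bond.

What is new in the product? It has a four-membered ring of three carbons and one nitrogen. Within that ring C3 is a saturated carbon with its two methyl groups, C9 is a ketone carbon, and C2 is an amidine carbon with its amino group.

On geometries from B3LYP-D3(BJ)/def2-SVP throughout: electronic energies in the gas phase, with barriers from the minimum at the reactant end of the path.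

22.3 kcal/mol at B3LYP/def2-SVP, 22.0 kcal/mol at B3LYP-D3(BJ)/def2-SVP: this step's barrier moves by -0.3 kcal/mol between the two. Its class, 289 steps computed alike, has a median of -0.3 kcal/mol for that change, with eight of ten from -0.8 kcal/mol to +0.1 kcal/mol: this step lies inside that span. The class's median move is small, -0.3 kcal/mol, so it is the allowance that counts; take the barrier at B3LYP/def2-SVP of a next step computed alike and add the median of its class; the barrier at B3LYP-D3(BJ)/def2-SVP should lie within 0.5 kcal/mol of that: of the steps counted, eight of ten or more bear that out. With nothing added this step's barriers at B3LYP/def2-SVP and at B3LYP-D3(BJ)/def2-SVP lie 0.3 kcal/mol apart; the class's median added gives a sum of 22.0 kcal/mol, 0.0 kcal/mol away: within the allowance. This step is itself among the 289 steps counted.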